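What does it take to carry this enamine and this amidine through their reaction, and how high is the way over?

Let us begin with what is drawn, and go atom by atom. In the enamine `C[C:1](C)=[CH:6]N` the double bond joins C1 and C6. C1 carries two methyl groups. C6 carries an amino group and one hydrogen. In the amidine `[H]/N=[C:8](\C)[NH2:2]` the central carbon is C8. It carries a methyl group, a doubly bonded imine nitrogen and the amino nitrogen N2, which is singly bonded to it. So the reacting atoms of the two molecules each have a nitrogen on them or close by, and the methyl groups sit on C1 and on C8.

Now write the whole step down: `C[C:1](C)=[CH:6]N.[H]/N=[C:8](\C)[NH2:2]>>[H]/N=[C:8](\C)[C@H:6](N)[C:1](C)(C)[NH2:2]`. Compare the two sides. C8-C6 forms and N2-C1 forms, while C8-N2 breaks, so two bonds form and one breaks. C1-C6 drops to a single bond. C8 keeps its methyl group and its imine nitrogen, and C1 keeps its two methyl groups and now carries N2. At the transition state the reacting atoms form a ring of four atoms: C8, C6, C1 and N2.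

What might one guess from these structures alone, with no calculation at hand? From the drawing the forecaster mistook C6 for a good nucleophile, though the nucleophilic carbon of an enamine is the one farther from the nitrogen, here C1. The nitrogen on C6 should push electron density into the double bond. The forecaster reasoned that C8 would be a poor electrophile, since its two nitrogens would donate strongly into it, though in fact only the amino nitrogen N2 donates its lone pair. On that mistaken view of C6, the forecaster expected the path to open with C6 attacking C8, so C8-C6 would form ahead of N2-C1. N2 should then swing from C8 to C1 in a later phase, which would give a path of two stages. The forecaster judged that the transition state would sit in the middle of the change. The forecaster reasoned that the poor electrophile and the four-atom array would both push the barrier up.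

Now let us turn to the calculation, and settle two conventions so that you can read its numbers. Unless something else is named, an energy here is an electronic energy at B3LYP-D3(BJ)/def2-SVP in the gas phase, and a barrier is counted from the complex of the two partners. Bond orders are Wiberg bond orders in the IAO basis and charges are IAO charges.

Look at three bonds on the way up: C8-C6, N2-C1 and C8-N2, each with its distance and its bond order. At 24% of the stretch of the path in which the bonds change the electronic energy at B3LYP-D3(BJ)/def2-SVP in the gas phase is 53.0 kcal/mol above the complex of the two partners, with C8-C6 at 2.09 Å (bond order 0.25), N2-C1 at 2.18 Å (0.13), C8-N2 at 1.47 Å (0.95).

Where does the highest point of the path lie? The transition state comes at 39% of the stretch of the path in which the bonds change. Its height is a barrier in electronic energy above the complex of the two partners at B3LYP-D3(BJ)/def2-SVP in the gas phase that comes to 62.1 kcal/mol. Beside it stands a barrier in electronic energy above the complex of the two partners at ωB97M-V/def2-TZVP//B3LYP-D3(BJ)/def2-SVP in the gas phase that comes to 62.6 kcal/mol. Concerning where the saddle point sits, the blind forecast that the transition state would be central holds: judged by how far the bond changes have come, the transition state is central. On the height, the blind forecast of 40.0 kcal/mol for the barrier in electronic energy above the complex of the two partners at B3LYP-D3(BJ)/def2-SVP in the gas phase was 22.1 kcal/mol too low.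

What of the sequence: do the bonds change together or one after the other? Each bond has its own mark along the stretch, so take the three marks in turn. C8-C6 reaches half of its change at 35% of the stretch of the path in which the bonds change; N2-C1 reaches half of its change at 43% of that stretch; C8-N2 reaches half of its change at 70% of that stretch. Along the path C8-C6 changes before C8-N2, and along the path C8-N2 lags behind N2-C1. The blind forecast that C8-C6 would change before N2-C1 along the path has the numbers leaning its way: they put C8-C6 ahead, though not by enough on every measure for a firm call. For the overall form of the path, the forecast that the path would run in two stages does not hold: the path runs in one stage.

Next, look at the same three bonds at the far edge of the stretch. At 100% of the stretch of the path in which the bonds change the electronic energy at B3LYP-D3(BJ)/def2-SVP in the gas phase is 16.1 kcal/mol above the complex of the two partners, with C8-C6 at 1.56 Å (bond order 0.93), N2-C1 at 1.48 Å (0.97), C8-N2 at 2.14 Å (0.13).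

The point at 100% of that stretch is not the path's end: its energy stands 14.0 kcal/mol above the minimum at the product end of the path. The step as a whole comes with a reaction energy in electronic energy between the minima at the two ends of the path at B3LYP-D3(BJ)/def2-SVP in the gas phase that comes to 2.1 kcal/mol. This step's reaction energy is better taken from ωB97M-V/def2-TZVP, which on the same geometries gives -2.2 kcal/mol. In electronic energy the step is therefore downhill, not uphill.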